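The step is drawn as `n1c(c(nc(NC[C@@H](O)CO)[c:1]1[Cl:5])N)[N+](=O)[O-].C[NH:6]C>>[N+](=O)([O-])c1c(nc(NC[C@H](CO)O)[c:1](n1)[NH+:6](C)C)N.[Cl-:5]`. The substrate has a six-membered ring with two ring nitrogens. C1 carries Cl5 and is bonded to one of these ring nitrogens and to the ring carbon that bears the amino side chain with its two hydroxyl groups. On the far side of that ring nitrogen stands the carbon with the nitro group, and next to it the carbon with the primary amino group. N6 of the dimethylamine carries two methyl groups and one hydrogen; in the product it keeps all three, is bonded to C1 and bears a formal positive charge, and chloride stands apart as an anion. C1-N6 forms and C1-Cl5 breaks. In kind, the step is an attack by a neutral amine at a heteroaryl carbon that bears chlorine.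

How high is the saddle point between these two sides? And to which kind of energy and which zero does each number for that height belong? Throughout, the scale is gas-phase electronic energy, from the separate molecules, unless said otherwise. The origin of both geometries and energies is OrbMol v2 (a neural network potential). The step faces a barrier that comes to 24.0 kcal/mol above the separate molecules, in electronic energy. The barrier belongs to a single starting conformer.

The next kind of energy here is free energy. The treatment of low modes after Grimme gives each vibration an entropy between that of a harmonic oscillator and that of a free rotor, closer to the rotor the softer the vibration, while zero-point energy and enthalpy remain harmonic. Free energy (Grimme's treatment of low modes, 1 atm and 298 K) instead of electronic energy lifts the barrier measured from the separated molecules by 14.6 kcal/mol. The step then faces a barrier that comes to 38.6 kcal/mol above the separate molecules, in free energy.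

From where is the barrier counted? Two partners offer two zeros. Back in electronic energy, the second count gives a barrier that comes to 32.7 kcal/mol above the partners' complex, in electronic energy. From the complex of the two partners the electronic barrier is 8.7 kcal/mol higher than from the isolated molecules. In free energy, the second count gives a barrier that comes to 34.1 kcal/mol above the two partners' complex, in free energy.

Where does the step lead? This step has a reaction energy that comes to -13.2 kcal/mol between the two end minima, with the products together as an ion pair (the zero here is the complex, not the separate molecules), in electronic energy. The potential stands in for ωB97M-V in def2-TZVPD. A shift fitted to DFT on similar steps lowered the energy of the saddle point by three tenths of a kcal/mol.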